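Start with the drawing, and with what sits on each atom that takes part: `O=[C:8]([N:9]=[N+:7]=[N-:5])[c:1]1cccc(Cl)c1>>[N:5]#[N:7].O=[C:8]=[N:9][c:1]1cccc(Cl)c1`. On the left stands one molecule, the acyl azide `[N-:5]=[N+:7]=[N:9][C:8](=O)[c:1]1cccc(Cl)c1`. C8 is a carbonyl carbon: it carries a doubly bonded oxygen, the aryl ring through C1, and the azide chain through N9. That chain runs N9, N7, N5, with a positive formal charge on N7 and a negative one on N5. N9 bears no hydrogen; its two neighbours are C8 and N7. C1 is a ring carbon, and the ring positions on both sides of it carry hydrogen. The one substituent on the ring is a chlorine, meta to C1. On the right stand two molecules: dinitrogen `N#N` and the aryl isocyanate `O=C=Nc1cccc(Cl)c1`.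

As drawn, from left to right, this step is a Curtius rearrangement.

Now go through the step atom by atom. Comparing the two sides, the aryl group changes its partner. C1-C8 breaks and C1-N9 forms, so the ring ends up on nitrogen, where the acyl azide had it on carbon. N9-N7 breaks as well, and that cuts the azide chain in two. N7 and N5 leave as one small molecule, and N7-N5 rises to a triple bond. On the right, dinitrogen is drawn neutral, with no formal charge on N7 or N5. C8-N9 rises to a double bond, which leaves C8 with two double bonds, one to its oxygen and one to N9. The oxygen stays on C8 throughout, and the chlorine stays on its ring carbon. That makes two bonds that break and one that forms, all in the same step, plus two bonds that change order. No second reagent takes part: one molecule goes in and two come out. The path of this step therefore joins the acyl azide at one end to the isocyanate and dinitrogen at the other.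

Energies are electronic, at B3LYP-D3(BJ)/def2-SVP in the gas phase, counted from the minimum at the reactant end of the path; how far a bond has come means the share made of its change in Wiberg bond order between the path's two ends.

41.0 kcal/mol is the barrier, -46.7 kcal/mol the reaction energy.

The saddle point in numbers: C1-N9 2.12 Å (bond order 0.18), C1-C8 1.56 Å (bond order 0.79) and N9-N7 1.77 Å (bond order 0.52).

34%: so far, on the mean, the three forming and breaking bonds have come at the saddle point; over 165 steps of the class, computed alike, the median is 35%, and the middle eight tenths run from 33% to 36%: this step lies at the lower edge of that span, within a point of its end.

Halved at the median of their reaction energies, -47.7 kcal/mol, these steps show a median of 35% at the saddle points of the more downhill half and of 35% in the other half: within a point of each other: in this class the two halves do not part; this step is of the less downhill half.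

The 87 classes computed alike, cut in three by their median reaction energies: in the most downhill third (-107.9 kcal/mol to -31.5 kcal/mol) the classes' saddle points lie at a median of 27%, in the middle third at 39%, in the third at the uphill end (-9.5 kcal/mol to +39.7 kcal/mol) at 51%; this step's class, at -47.7 kcal/mol, is of the first third; for related steps textbooks know this direction, the more downhill the earlier the saddle point, as the Hammond postulate.

On a next step of this step's class allow for 2 points to either side of the class's median: eight of ten or more of its steps lie within that. On the same geometries the more reliable ωB97M-V/def2-TZVP gives this step a barrier of 31.9 kcal/mol. For steps of this kind ωB97M-V/def2-TZVP puts the reaction energy about 8 kcal/mol lower than B3LYP-D3(BJ)/def2-SVP does, which would make it about -55 kcal/mol for this step. At ωB97M-V/def2-TZVP the median reaction energy for this step's class would be about -56 kcal/mol in place of -47.7 kcal/mol.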